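The drawn reaction is `C=C1[C@@H]([C@@]2([C@H:4]([C@@](CO)(CCC2)C)CC1)C)CCC1=CC(OC1)=O.C1(c2c(C([N:5]1[O:2])=O)cccc2)=O>>C(CC1=CC(=O)OC1)[C@@H]1[C@]2(CCC[C@](CO)([C:4]2CCC1=C)C)C.O=C1c2c(C(=O)[N:5]1[OH:2])cccc2`. The substrate has two fused six-membered rings, an exocyclic methylene, a hydroxymethyl group and a side chain ending in a five-membered unsaturated lactone. The phthalimide oxyl carries its unpaired electron on O2. On the right, H4 has left C4 and sits on O2, so C4 is now the carbon radical. In kind, the step is a hydrogen atom transfer to the phthalimide N-oxyl radical.

The forecaster had the structures, the bonds that change, the method and what was asked, but no number. The forecaster reasoned that the radical at C4 would gain only ordinary stabilisation from its alkyl neighbours. The forecaster judged the exocyclic alkene too distant from C4 to share the radical, and it judged the lactone ring too distant as well. The forecaster thought that the C4-H4 bond would be fairly strong and that the new H4-O2 bond would be noticeably weaker, because the oxyl radical should be stabilised. The step should therefore cost energy, and the transition state should be somewhat late. H4 should sit closer to O2 than to C4 there.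

The forecaster pictured C4 between two quaternary carbons, with H4 shielded by their groups. Reaching H4 should cost the oxyl some energy. The forecaster assumed that the two partners would enjoy contacts with each other, perhaps between the hydroxyl group and the imide oxygens. Some of these should be lost at the transition state, and that loss should raise the barrier. For the geometry the forecaster expected a nearly linear transfer between carbon and oxygen. A mildly endothermic step should then leave C4-H4 stretched and H4-O2 the shorter of the two. The forecaster concluded with one figure for the barrier and one for each of those two distances.

Now the energies. In what comes next, the scale is gas-phase electronic energy, from the complex of the two partners. A neural network potential named OrbMol v2 provided both geometries and energies. The potential aims to copy ωB97M-V/def2-TZVPD. Each electronic energy includes a correction from a small network trained on related steps at the potential's target DFT level.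

The step faces a 25.6 kcal/mol barrier, and the blind guess of 17.0 kcal/mol for the barrier proved 8.6 kcal/mol too low. The overall step carries a reaction energy of 13.4 kcal/mol from the first minimum to the last, with the products together as one complex. The start is one located arrangement of the partners, in one conformer, which need not be the lowest.

Next comes the geometry, beginning on the carbon side. The reactant side has C4-H4 of length 1.10 Å at the reactant end of the path. The saddle point shows a C4-H4 separation of 1.33 Å at the saddle point, and the forecast of 1.32 Å for C4-H4 was 0.01 Å too short.

The N5-O2 bond of the phthalimide oxyl shows N5-O2 of length 1.25 Å in the path's first minimum, an N5-O2 distance of 1.33 Å at the saddle point and an N5-O2 distance of 1.37 Å at the path's product end.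

On the oxygen side, the product has the former H4 on O2, with H4-O2 at 0.98 Å at the path's end. The saddle point has H4-O2 measuring 1.27 Å at the saddle, and the guess of 1.21 Å for H4-O2 proved 0.06 Å too short. Zero-point energy is left out of the electronic energies, and a hydrogen moves in this step.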